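The bonds to be made in `COC(=O)[c:6]1[cH:3][cH:1]o[cH:4]1.FC(F)[CH:2]=[O:7]>>COC(=O)[C:6]1=[CH:3][C@@H:1]2O[C@H:4]1[C@H:2](C(F)F)[O:7]2` are C4-C2 and C1-O7. C4 is a ring carbon that stands between the ring oxygen and C6, and C6 carries the ester group. C1 is the ring carbon on the other side of that oxygen. C2 and O7 are the two atoms of the aldehyde group, and C2 also carries the difluoromethyl group. The drawing has no bond that vanishes outright. C2-O7 drops to a single bond. In the ring, C4-C6 and C3-C1 drop to single bonds, and C6-C3 rises to a double bond. The ring oxygen stays bonded to C1 and C4 and bridges them in the product, where a new six-membered ring runs through C1, O7, C2, C4, C6 and C3. The step drawn here, read from left to right, is a hetero-Diels-Alder reaction of a diene with a heterodienophile.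

Which structures carry the energies? The saddle point and the minima on both sides were optimised at B3LYP-D3(BJ)/def2-SVP in gas phase. At the saddle point the reacting atoms form a ring of six atoms, and the shape is endo, with the difluoromethyl group as the reference group. Every other level here is a single point on those structures.

Three questions stand open. What does going from the geometry's own level to each of the others do to the barrier? How high is that barrier at each level? And what energy separates the two sides of the reaction?

Unless something else is named, an energy here is an electronic energy at B3LYP-D3(BJ)/def2-SVP in the gas phase and a barrier is counted from the separated molecules. The shifts come one level at a time. For the first single point, in electronic energy in the gas phase, the change from B3LYP-D3(BJ)/def2-SVP to M06-2X/6-31G(d)//B3LYP-D3(BJ)/def2-SVP moves the barrier, counted from the separated molecules, by 0.0 kcal/mol: the two values count as about the same. For the second, with another functional and another basis set, in electronic energy in the gas phase, the change from B3LYP-D3(BJ)/def2-SVP to PBE0-D3(BJ)/def2-TZVP//B3LYP-D3(BJ)/def2-SVP moves the barrier, counted from the separated molecules, by 0.1 kcal/mol: the two values count as about the same. For the third, in electronic energy in the gas phase, the change from B3LYP-D3(BJ)/def2-SVP to ωB97M-V/def2-TZVP//B3LYP-D3(BJ)/def2-SVP raises the barrier, counted from the separated molecules, by 3.2 kcal/mol.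

With the shifts settled, the barrier itself comes next, in the same sequence of levels. Here one set of structures, the saddle point and the minima on both sides as optimised at B3LYP-D3(BJ)/def2-SVP, gives a barrier in electronic energy above the separated molecules in the gas phase of 16.5 kcal/mol at B3LYP-D3(BJ)/def2-SVP, 16.5 kcal/mol at M06-2X/6-31G(d), 16.6 kcal/mol at PBE0-D3(BJ)/def2-TZVP and 19.7 kcal/mol at ωB97M-V/def2-TZVP.

What remains is the energy between the product and the separate furan and aldehyde. The calculation begins with a -0.4 kcal/mol reaction energy at B3LYP-D3(BJ)/def2-SVP in the gas phase, in electronic energy, between the separate, relaxed molecules of the two sides. The first single point gives a -7.3 kcal/mol reaction energy at M06-2X/6-31G(d)//B3LYP-D3(BJ)/def2-SVP in the gas phase, in electronic energy, between the separate, relaxed molecules of the two sides. Beside it stands a -3.1 kcal/mol reaction energy at PBE0-D3(BJ)/def2-TZVP//B3LYP-D3(BJ)/def2-SVP in the gas phase, in electronic energy, between the separate, relaxed molecules of the two sides. The account closes with a -2.6 kcal/mol reaction energy at ωB97M-V/def2-TZVP//B3LYP-D3(BJ)/def2-SVP in the gas phase, in electronic energy, between the separate, relaxed molecules of the two sides.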